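`C/[N+:7]([CH2-:9])=[CH:1]/C.CS[C:8]#[C:6]C`

Five atoms make up the ring in which the bonds change: C1, N7 and C9 of `C/[N+:7]([CH2-:9])=[CH:1]/C`, and C6 and C8 of `CS[C:8]#[C:6]C`. The whole step as drawn is `C/[N+:7]([CH2-:9])=[CH:1]/C.CS[C:8]#[C:6]C>>CS[C:8]1=[C:6](C)[C@H:1](C)[N:7](C)[CH2:9]1`. C1-C6 forms and C9-C8 forms, C1-N7 drops from a double to a single bond, and the product carries a ring of five atoms with C6 and C8 joined by a double bond.

Now the one change. In the partner above, C8 carries a methylthio group. In the other member of the pair, `C[C:6]#[C:8]C(F)(F)F`, the same carbon carries a trifluoromethyl group, and the rest of the reaction stays as it was. The varied group sits directly on an atom that gains a bond: C8, one end of the new bond C9-C8. Its neighbour C6 is one end of the other new bond, C1-C6.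

That leaves three things open. What does the swap do to the barrier? Does the bond at C8 respond to it, or the bond at C6, one atom further off? And how evenly do the two new bonds grow in each member?

What follows is electronic energy at ωB97M-V/def2-TZVP on geometries from B3LYP-D3(BJ)/def2-SVP in the gas phase, with each barrier counted from the separated molecules, wherever nothing else is named. For this pair, from the trifluoromethyl member to the methylthio member the barrier in electronic energy above the separated molecules at ωB97M-V/def2-TZVP//B3LYP-D3(BJ)/def2-SVP in the gas phase goes up by 3.3 kcal/mol, from -3.1 kcal/mol to 0.2 kcal/mol.

Now to the transition states, one bond at a time. Bond orders are Wiberg bond orders in the IAO basis, at B3LYP-D3(BJ)/def2-SVP. Start with C9-C8, the bond on the carbon that carries the varied group. Here the two members are about the same in the mean share of their change in bond order that the two forming bonds have made and the share of its change in bond order that C9-C8 has made, all at the transition state. Next comes C1-C6, the bond at the neighbouring carbon. For this one, the share of its change in bond order that C1-C6 has made at the transition state of the methylthio member, 21%, is larger than that at the transition state of the trifluoromethyl member, 15%.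

How do the two new bonds stand against each other inside each member? C9-C8 and C1-C6 are about equally far along at the transition state of the trifluoromethyl member, and C1-C6 and C9-C8 are about equally far along at the transition state of the methylthio member. On how evenly the pair changes, the synchronicity at the transition state of the methylthio member, 0.92, is smaller than that at the transition state of the trifluoromethyl member, 1.00. And where on the path do these structures sit? The transition state is early in both members.

Where does the step end? Both members close to the ring, `CSC1=C(C)[C@H](C)N(C)C1` on one side and `CC1=C(C(F)(F)F)CN(C)[C@H]1C` on the other, and for these two the reaction energy in electronic energy between the separate, relaxed molecules of the two sides at ωB97M-V/def2-TZVP//B3LYP-D3(BJ)/def2-SVP in the gas phase for the trifluoromethyl member, -89.6 kcal/mol, is lower than that for the methylthio member, -85.4 kcal/mol.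

One more pair of barriers remains to be set beside the first: the barrier in electronic energy above the separated molecules at B3LYP-D3(BJ)/def2-SVP in the gas phase for the trifluoromethyl member, -6.0 kcal/mol, is lower than that for the methylthio member, -2.8 kcal/mol.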